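Exam question: which bonds have to be made and broken in `CC(C)/[CH:4]=[S+:7]/[O-:5].c1cc([CH:2]=[CH2:1])co1>>CC(C)[C@H:4]1[S:7][O:5][C@@H:2](c2ccoc2)[CH2:1]1`, and what stands at the reacting atoms?

Two bonds have to be made, C4-C1 and O5-C2, and one link of each double bond has to be broken: C4-S7 drops to a single bond and C1-C2 drops to a single bond.

As drawn, from left to right, this step is a 1,3-dipolar cycloaddition of a sulfine (a thiocarbonyl oxide) to an alkene.

This sulfine has two forms, and this step starts from the one with the larger group on carbon across from the oxygen; its barrier and reaction energy count from that form alone.

The sulfine `CC(C)/[CH:4]=[S+:7]/[O-:5]` carries an isopropyl group and one hydrogen at C4. Its C4 is double-bonded to S7, which bears the formal positive charge and is single-bonded to O5, the atom with the formal negative charge. The alkene `[CH2:1]=[CH:2]c1ccoc1` has a methylene end, C1, with two hydrogens. Its other alkene carbon, C2, bears one hydrogen and a furan ring, attached through the ring carbon next but one to the ring oxygen. C4 bonds to the methylene end, and O5 bonds to the carbon with the furan ring. In the product `CC(C)[C@@H:4]1[CH2:1][C@H:2](c2ccoc2)[O:5][S:7]1` the new bonds close a saturated ring of five atoms with sulfur and oxygen adjacent, and both formal charges are gone. C4 now bears the isopropyl group, a hydrogen, S7 and C1; C2 bears the furan ring, a hydrogen, O5 and C1. Each of the two is a stereocentre as drawn.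

In this class two molecules meet at the saddle point; level, geometries and harmonic frequencies: B3LYP-D3(BJ)/def2-SVP; ideal gases, 298.15 K, 1 atm each; barriers count from the separated molecules. A Gibbs free energy of activation adds to the electronic barrier the changes in zero-point energy, thermal enthalpy and, times minus the temperature, entropy. In free energy the barrier of this step reads 18.5 kcal/mol, in electronic energy 3.6 kcal/mol: they differ by the correction, +14.9 kcal/mol. At the saddle point the two partners travel and tumble as one body; the free motion that is lost shows in the entropy term, +14.1 kcal/mol by itself. +14.9 kcal/mol is the median correction over 491 of the class's steps, and +14.0 kcal/mol to +15.8 kcal/mol holds four in five of them; the step told here lies inside that range. With 14.9 kcal/mol added, the electronic barrier met the barrier in free energy within 0.9 kcal/mol in at least four of five counted steps; the same serves for a further step of the class. Here: 3.6 kcal/mol plus 14.9 kcal/mol makes 18.5 kcal/mol, against 18.5 kcal/mol computed: 0.0 kcal/mol apart, inside the margin.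

How often such an estimate holds was counted on some computed cases of the class; for further cases it may hold less often.

Oxidised sulfur needs a larger basis than def2-SVP. This step's electronic barrier is better taken from ωB97M-V/def2-TZVP, which on the same geometries gives 14.4 kcal/mol.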